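`Fc1ccccc1[C@:4]12O[C@H:5]([CH:2]=[CH:8]1)[C:1](C(F)(F)F)=[C:9]2C(F)(F)F`

A: Start with the drawing. C4 carries an ortho-fluorophenyl ring and C5 a single hydrogen, the oxygen bridges C4 and C5, and the neighbours C1 and C9 each carry a trifluoromethyl group. C2 and C8 bear one hydrogen each.

B: Show me the step.

A: As drawn, it is `Fc1ccccc1[C@:4]12O[C@H:5]([CH:2]=[CH:8]1)[C:1](C(F)(F)F)=[C:9]2C(F)(F)F>>Fc1ccccc1-[c:4]1o[cH:5][c:1](C(F)(F)F)[c:9]1C(F)(F)F.[CH:8]#[CH:2]`.

As drawn, from left to right, this step is a retro-Diels-Alder loss of an alkyne from a 7-oxanorbornadiene to a furan.

B: Which bonds are at stake?

A: C4-C8 and C5-C2 break. C2 and C8 leave as acetylene, and C2-C8 becomes its triple bond. C4, C5, C1, C9 and the oxygen stay behind as the five-membered ring of the furan, where C4-C9 and C1-C5 gain double-bond character and C9-C1 drops to a single bond.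

B: What would someone with only these structures have said?

A: The forecaster reasoned that two strong carbon-carbon single bonds would have to stretch before the new ring could pay anything back. The forecaster concluded that the transition state would sit in the middle of the path.

B: And the two breaking bonds, would they behave alike?

A: The forecaster expected C4-C8 to be the weaker bond and to lengthen first. The aryl ring on C4 should delocalize developing electron density, and C5-C2 on the hydrogen-bearing C5 should lag.

B: Any intermediate in that picture?

A: The forecaster pictured a single transition state and no intermediate.

B: And the height?

A: The forecaster reasoned that the trifluoromethyl groups on C1 and C9 would keep the barrier up, and that the unactivated parent acetylene would do the same.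

B: Then to the calculation.

A: The level is B3LYP-D3(BJ)/def2-SVP in the gas phase and the energies are given in electronic energy, unless something else is named; a barrier is counted from the minimum at the reactant end of the path. Throughout, by bond order is meant the Wiberg bond order in the IAO basis.

B: Where do C4-C8 and C5-C2 stand at a first point of the path?

A: 23% into the stretch of the path in which the bonds change, the electronic energy at B3LYP-D3(BJ)/def2-SVP in the gas phase stands at 21.3 kcal/mol above the minimum at the reactant end of the path; C4-C8 is 1.93 Å long (bond order 0.71), C5-C2 is 1.74 Å long (0.82).

B: Where does the transition state lie?

A: The transition state comes at 52% of the stretch of the path in which the bonds change. The blind forecast that the transition state would be central holds: judged by how far the bond changes have come, the transition state is central.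

B: How high is that saddle point?

A: The calculation gives a barrier in electronic energy above the minimum at the reactant end of the path at B3LYP-D3(BJ)/def2-SVP in the gas phase that comes to 34.7 kcal/mol. Next to it stands a barrier in electronic energy above the minimum at the reactant end of the path at ωB97M-V/def2-TZVP//B3LYP-D3(BJ)/def2-SVP in the gas phase that comes to 40.3 kcal/mol. As for the height, the blind forecast of 31.0 kcal/mol for the barrier in electronic energy above the minimum at the reactant end of the path at B3LYP-D3(BJ)/def2-SVP in the gas phase came out 3.7 kcal/mol too low.

B: Do C4-C8 and C5-C2 change together or one after the other?

A: C4-C8 is half changed at 43% of the stretch of the path in which the bonds change, and C5-C2 is half changed at 49% of that stretch. Concerning the sequence, the blind forecast that C4-C8 would change before C5-C2 along the path has the numbers leaning its way: they put C4-C8 ahead, though not by enough on every measure for a firm call.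

B: And the number of stages?

A: The forecast that the path would run in one stage holds: the path has a single stage.

B: What do C4-C8 and C5-C2 look like at the last point you have?

A: 95% into the stretch of the path in which the bonds change, the electronic energy at B3LYP-D3(BJ)/def2-SVP in the gas phase stands at 19.0 kcal/mol above the minimum at the reactant end of the path; C4-C8 is 2.59 Å long (bond order 0.06), C5-C2 is 2.51 Å long (0.06). At 95% of that stretch the path is not yet at its end: the energy there lies 13.3 kcal/mol above the minimum at the product end of the path. The step has a reaction energy in electronic energy between the minima at the two ends of the path at B3LYP-D3(BJ)/def2-SVP in the gas phase that comes to 5.7 kcal/mol.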